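I start with what the forecaster had: the structures, the bonds that change, the level, the medium and the question. No number of the calculation was in its view. I write the reaction down: `[H]/[N:1]=[CH:3]/C.C[C:9](C)=[CH:5]N>>C[C:9]1(C)[C@@H:5](N)[NH:1][C@@H:3]1C`. Partner A is `C[C:9](C)=[CH:5]N`, which bears C5 and C9, and partner B is `[H]/[N:1]=[CH:3]/C`, which bears N1 and C3.

I read the drawing first. Partner A has a carbon-carbon double bond, C9-C5. C5 bears the amino group and C9 bears two methyl groups. Partner B has a carbon-nitrogen double bond, C3-N1. C3 bears a methyl group and N1 bears a hydrogen. Two bonds form: C9-C3 and C5-N1. C9-C5 and C3-N1 each drop to a single bond. The product is a ring of four atoms: C9, C5, N1 and C3. I commit to that reading and move on.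

Now the forecaster's reasoning. The forecaster reasoned that two double bonds meeting with four electrons would not form both new bonds together. It reasoned that polarity should set the order instead. The forecaster thought the amino group on C5 would push electron density onto C9. It expected C3 to act as the electrophilic end and N1 to accept the negative charge. It expected C9-C3 to lead strongly at the transition state and C5-N1 to stay long. The forecaster judged that the transition state would be central. For the height of the climb, it reasoned that a lone hydrogen on N1 would leave partner B a weak electrophile. It expected no stabilisation for the charge separation along the way. The forecaster concluded that closing the ring from two neutral partners against these handicaps would set the barrier.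

I turn to the calculation. The path runs in one stage. Its saddle point has a single imaginary frequency of 1138i cm-1. C9-C3 makes up 59% of the stretching of the two forming bonds in the imaginary mode, and C5-N1 makes up 41% of the stretching of the two forming bonds in the imaginary mode.

I take the distances one at a time. The optimised structure has C9-C3 at 1.99 Å at the transition state. The forecast of 2.05 Å for C9-C3 was 0.06 Å too long, which counts as a hit. I go on to the other new bond, which stands at C5-N1 at 2.25 Å. The forecast of 2.55 Å for C5-N1 was 0.30 Å too long. For a yardstick I take C9-C3 at 1.57 Å at the product end of the path and C5-N1 at 1.48 Å.

Distances alone leave me short, and I want the electrons too. The charges are IAO charges and the bond orders are of Wiberg's kind, in the IAO basis, at B3LYP-D3(BJ)/def2-SVP. I read a C9-C3 bond order of 0.47 at the transition state and a C5-N1 bond order of 0.20. The two old double bonds show a C9-C5 bond order of 1.11 and a C3-N1 bond order of 1.30. C9-C3 has made 49% of its change in bond order, and C5-N1 has made 21% of its change in bond order. On average the two forming bonds stand at 35% of their change in bond order. The blind forecast that the transition state would be central does not hold: the transition state is early.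

Next I look at the partners as wholes. Partner A has given up 0.34 e of charge at the transition state, and partner B has taken up 0.34 e of charge at the transition state. I check the frontier orbitals as well. I set the HOMO of partner A at -5.1 eV at B3LYP-D3(BJ)/def2-SVP beside the LUMO of partner B at 0.0 eV at B3LYP-D3(BJ)/def2-SVP. I set the HOMO of partner B at -7.1 eV at B3LYP-D3(BJ)/def2-SVP beside the LUMO of partner A at 1.3 eV at B3LYP-D3(BJ)/def2-SVP. The gap from the HOMO of partner B to the LUMO of partner A at B3LYP-D3(BJ)/def2-SVP, 8.4 eV, is larger than the gap from the HOMO of partner A to the LUMO of partner B at B3LYP-D3(BJ)/def2-SVP, 5.1 eV.

Only now do I need energies. Energies are given in electronic energy at ωB97M-V/def2-TZVP//B3LYP-D3(BJ)/def2-SVP in the gas phase, unless something else is named, and a barrier is counted from the complex of the two partners. The two ends of the path are separated by a reaction energy of -10.0 kcal/mol in electronic energy between the minima at the two ends of the path at ωB97M-V/def2-TZVP//B3LYP-D3(BJ)/def2-SVP in the gas phase. I split the climb into its parts. The electronic distortion energy of partner B at B3LYP-D3(BJ)/def2-SVP in the gas phase, 17.3 kcal/mol, is smaller than that of partner A, 20.6 kcal/mol. The 20.6 kcal/mol of electronic energy to distort partner A, the 17.3 kcal/mol of electronic energy to distort partner B and the electronic interaction energy of 12.3 kcal/mol between them add up to the barrier of 50.2 kcal/mol in electronic energy above the separated molecules at B3LYP-D3(BJ)/def2-SVP in the gas phase. One question remains, the height from the complex. The climb comes out as a barrier in electronic energy above the complex of the two partners at B3LYP-D3(BJ)/def2-SVP in the gas phase that comes to 56.6 kcal/mol. One caution: in a basis of this size each partner borrows the other's basis functions once the two are close, which lowers the complex and the transition state by a few kcal/mol against the separated molecules (basis-set superposition). I also have a barrier in electronic energy above the complex of the two partners at M06-2X/def2-TZVP//B3LYP-D3(BJ)/def2-SVP in the gas phase that comes to 57.6 kcal/mol. The climb I judge by is a barrier in electronic energy above the complex of the two partners at ωB97M-V/def2-TZVP//B3LYP-D3(BJ)/def2-SVP in the gas phase that comes to 56.6 kcal/mol. The blind forecast of 31.0 kcal/mol for the barrier in electronic energy above the complex of the two partners at ωB97M-V/def2-TZVP//B3LYP-D3(BJ)/def2-SVP in the gas phase was 25.6 kcal/mol too low.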